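Look at the two reactants as drawn, `[O:6]=[CH2:2]` and `C[N:9]1[CH2:1][CH:4]1C`. The second is a three-membered ring made of N9, C1 and C4. N9 carries a methyl group, C4 carries a methyl group and one hydrogen, and C1 is a methylene carbon, one of whose hydrogens is H1. The partner is a carbonyl compound with two hydrogens on C2 and a double bond to O6.

What has to happen to reach `C[N:9]([O:6][CH3:2])/[CH:1]=[CH:4]\C`? Two bonds form and two break. C2-H1 forms and N9-O6 forms. C1-H1 breaks and N9-C4 breaks, which opens the small ring. C1-C4 rises to a double bond, and C2-O6 drops to a single bond. In the product you find a methoxy group on N9.

Before any numbers, what would one expect from the structures alone? The forecaster reasoned that H1 would go to the carbonyl carbon like a hydride. It thought that joining oxygen to a nitrogen bearing a lone pair would be electronically awkward. The forecaster argued that four bonds changing in a tight cyclic arrangement with a poor orbital match at nitrogen should make the barrier very high. It reasoned that the hydrogen transfer should be advanced because the oxygen would need alkoxide character to attack nitrogen. The forecaster expected H1 to lie closer to C2 than to C1 at the saddle point. It judged that the making of C2-H1 would be slightly further along than the loss of C1-H1.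

The energies are electronic energies at B3LYP-D3/TZVP in the gas phase, each side as the set optimised it, each molecule on its own: the energies and the saddle point come from the RGD1 data set, which assigned the saddle point to this reaction with a trained classifier and reports no path followed from it at a DFT level. Ours are the bond orders (Wiberg, IAO basis) and the IAO charges, at B3LYP-D3(BJ)/def2-SVP on the set's geometries.

At the saddle point the reacting atoms form a ring of six atoms. How long are the four bonds there? The optimised structure has C2-H1 at 1.39 Å and N9-O6 at 2.00 Å and C1-H1 at 1.35 Å and N9-C4 at 2.13 Å at the transition state. On the new bond to hydrogen: the forecast of 1.30 Å for C2-H1 was 0.09 Å too short, which counts as a hit. The forecast of 1.45 Å for C1-H1 was 0.10 Å too long, which counts as a hit.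

How far has each bond come? For the hydrogen you read that C1-H1 has made 50% of its change in bond order, and C2-H1 has made 46% of its change in bond order. Set side by side, the two bonds at H1: the blind forecast that C2-H1 would be further along than C1-H1 at the transition state does not hold: C1-H1 and C2-H1 are about equally far along at the transition state. Now turn to nitrogen: N9-C4 has made 62% of its change in bond order at the transition state, and N9-O6 has made 41% of its change in bond order. N9-C4 is further along than N9-O6 at the transition state. Where does that place the saddle point between the two sides? Over all four bonds, the four forming and breaking bonds have made 50% of their change in bond order on average at the transition state, and the saddle point is central.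

How high is the climb? The calculation finds a barrier of 67.3 kcal/mol above the separate reactants. As for the height, the blind forecast of 85.0 kcal/mol for the barrier was 17.7 kcal/mol too high. Comparing the two sides, you get a reaction energy of 7.6 kcal/mol. The way back has a reverse barrier of 59.7 kcal/mol above the product. A second calculation, at the more reliable ωB97M-V/def2-TZVP//B3LYP-D3(BJ)/def2-SVP and with each molecule at its lowest located minimum, gives this step a forward barrier of 78.2 kcal/mol.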